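Which bonds have to be made and which broken in `N#CC[C:7](CC#N)=[O+:4][O-:2].C[OH:6]>>C[O:6][C:7](CC#N)(CC#N)[O:4][OH:2]`?

C7-O6 and O2-H6 have to be made, and O6-H6 has to be broken. The step drawn here, read from left to right, is an addition of the O-H bond of a single water or alcohol molecule across a carbonyl oxide, computed in the gas phase.

On the left stands the carbonyl oxide `N#CC[C:7](CC#N)=[O+:4][O-:2]`. Its central carbon, C7, has three neighbours: two methylene carbons, each carrying a cyano group, and O4, to which it is joined by a double bond. O4 carries a formal positive charge and is bonded to the terminal oxygen O2, which carries a formal negative charge. Beside it stands methanol, `C[OH:6]`, whose oxygen O6 holds a methyl group and H6.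

On the right stands one neutral molecule, `C[O:6][C:7](CC#N)(CC#N)[O:4][OH:2]`. C7-O4 drops to a single bond, and the formal charges on O4 and O2 are gone. C7 now has four neighbours: O6, O4 and the two methylene carbons. O6 links its methyl group to C7 as a methoxy group. H6 passes from O6 to O2, giving a hydroperoxy group attached to C7 through O4.

By reaction energy is meant the difference between the separate, relaxed molecules of the two sides; one set of geometries, optimised at B3LYP-D3(BJ)/def2-SVP, serves both levels; the energies are electronic, in the gas phase. At M06-2X/def2-TZVP this step's reaction energy is -55.6 kcal/mol; at ωB97M-V/def2-TZVP it is -53.6 kcal/mol; the shift is +2.0 kcal/mol. Over 95 counted steps of this class, the shift has its median at +1.6 kcal/mol; +0.5 kcal/mol to +2.2 kcal/mol holds eight of ten; this step is among those counted and lies inside that span. On a further step of the class, the reaction energy at ωB97M-V/def2-TZVP is estimated as the one at M06-2X/def2-TZVP plus 1.6 kcal/mol, give or take 1.1 kcal/mol (how far the span above reaches from its median); the margin tells how well the one level can stand in for the other in this class, not how accurate either is. Applied to this step, the rule turns -55.6 kcal/mol into -54.0 kcal/mol (plus 1.6 kcal/mol), against -53.6 kcal/mol at ωB97M-V/def2-TZVP, a gap of 0.4 kcal/mol, inside the margin.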